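Which bonds does the step `CC(C)O[C:9](/[CH:6]=[CH:7]\[CH:2]=[CH:4]\C)=[C:1]=O>>CC(C)O[C:9]1=[CH:6][CH:7]=[CH:2][C@H:4](C)[C:1]1=O` make and lose, and what sits at its reacting atoms? The step drawn here, read from left to right, is a six-electron ring closure of a dienylketene to a cyclohexa-2,4-dienone.

C4, one end of the new bond, carries a methyl group and one hydrogen and is doubly bonded to C2. C1, the other end, is the central carbon of the ketene: it is doubly bonded to its oxygen and to C9, and it carries nothing else. C9 carries the isopropoxy group through its oxygen and the dienyl chain through C6. That chain runs from C6 through C7 and C2 to C4, and the drawing places C9 and C2 on the same side of the double bond between C6 and C7. The product is a ring of six carbons. The one new bond is C1-C4, and the drawing shows no bond lost outright. C1-C9 drops to a single bond, C6-C7 drops to a single bond, and C2-C4 drops to a single bond. C9-C6 rises to a double bond, and C7-C2 rises to a double bond. In the product, C1 is a ring ketone carbon, and C4 is a stereocentre bearing the methyl group and its hydrogen, drawn with one configuration.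

A reaction energy is the difference between the reactant and the product, each at its lowest located minimum; both levels are run on one set of geometries, from B3LYP-D3(BJ)/def2-SVP; all energies are electronic energies in the gas phase. From M06-2X/def2-TZVP to ωB97M-V/def2-TZVP this step's reaction energy goes from -32.6 kcal/mol to -34.8 kcal/mol; the shift is -2.2 kcal/mol. Within the class, over 127 counted steps, the median shift is -2.3 kcal/mol and eight of ten fall between -3.1 kcal/mol and -1.8 kcal/mol; among those counted, this step lies inside that span. For a further step of this class, take 2.3 kcal/mol off the value at M06-2X/def2-TZVP, and the result estimates its reaction energy at ωB97M-V/def2-TZVP, allowing 0.8 kcal/mol (how far the span above reaches from its median); the margin is on the shift between the two levels alone, not on how accurate either level is. On this step: -32.6 kcal/mol less 2.3 kcal/mol gives -34.9 kcal/mol; at ωB97M-V/def2-TZVP the calculation gives -34.8 kcal/mol, a gap of 0.1 kcal/mol, inside the margin.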